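`C[S:9](C)=O.Fc1c(F)c(F)c([C:8](=[O:7])[O:5][OH:6])c(F)c1F`

Let us start with what sits on the board. S9 carries two methyl groups and an oxygen. C8 carries a pentafluorophenyl ring, the doubly bonded O7 and the singly bonded O5. O5 is joined to O6, which holds H6. We write the step out in full: `C[S:9](C)=O.Fc1c(F)c(F)c([C:8](=[O:7])[O:5][OH:6])c(F)c1F>>C[S:9](C)(=O)=[O:6].Fc1c(F)c(F)c([C:8]([OH:7])=[O:5])c(F)c1F`. As drawn, from left to right, this step is an oxidation of a sulfoxide to a sulfone by a peracid. Across the arrow S9-O6 forms and H6-O7 forms, while O6-H6 breaks and O6-O5 breaks. C8-O7 drops to a single bond, and O5-C8 rises to a double bond.

What should we make of this from the drawing alone? One would expect S9 to attack O6 while H6 shifts over to O7. The forecaster reasoned that the fluorinated ring should make O6 more electrophilic and the departing fragment a better leaving group. It reasoned that the methyl groups should help S9 carry developing positive character. The forecaster thought a sulfoxide sulfur would be less nucleophilic than a sulfide, and that this should keep the barrier from being very small. The forecaster judged the barrier from this balance. For the driving force, the forecaster reasoned that a weak oxygen-oxygen bond would be traded for a very strong sulfur-oxygen bond, and that the acid formed would be more stable than the peracid.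

Now we need terms for the heights: barriers are counted from the separated molecules; unless something else is named they are given in electronic energy, in the gas phase, at ωB97M-V/def2-TZVP//B3LYP-D3(BJ)/def2-SVP. The calculation gives a barrier of 13.9 kcal/mol in electronic energy above the separated molecules at ωB97M-V/def2-TZVP//B3LYP-D3(BJ)/def2-SVP in the gas phase. The blind forecast of 15.0 kcal/mol for the barrier in electronic energy above the separated molecules at ωB97M-V/def2-TZVP//B3LYP-D3(BJ)/def2-SVP in the gas phase came out 1.1 kcal/mol too high, which counts as a hit.

From where else can we count? The two partners also form a complex at the reactant end of the path. From that minimum the climb comes out as a barrier of 18.1 kcal/mol in electronic energy above the complex of the two partners at ωB97M-V/def2-TZVP//B3LYP-D3(BJ)/def2-SVP in the gas phase. We can set the two zeros side by side: counted from the complex of the two partners the barrier in electronic energy at B3LYP-D3(BJ)/def2-SVP in the gas phase is 7.5 kcal/mol higher than counted from the separated molecules. One caution: in a basis of this size each partner borrows the other's basis functions once the two are close, which lowers the complex and the transition state by a few kcal/mol against the separated molecules (basis-set superposition).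

Next we keep the structures and change the method. With the saddle point and the minima on both sides kept as optimised at B3LYP-D3(BJ)/def2-SVP, the barrier in electronic energy above the separated molecules in the gas phase comes to 3.0 kcal/mol at B3LYP-D3(BJ)/def2-SVP, 2.4 kcal/mol at B3LYP-D3(BJ)/6-31G(d), 6.0 kcal/mol at PBE0-D3(BJ)/def2-SVP, 13.2 kcal/mol at ωB97X-D/def2-TZVP and 13.9 kcal/mol at ωB97M-V/def2-TZVP. We begin with the shifts: set against B3LYP-D3(BJ)/def2-SVP, B3LYP-D3(BJ)/6-31G(d)//B3LYP-D3(BJ)/def2-SVP moves the barrier, counted from the separated molecules, by 0.6 kcal/mol, which counts as about the same, both in electronic energy in the gas phase. Next on the board, set against B3LYP-D3(BJ)/def2-SVP, PBE0-D3(BJ)/def2-SVP//B3LYP-D3(BJ)/def2-SVP raises the barrier, counted from the separated molecules, by 3.0 kcal/mol, both in electronic energy in the gas phase. For the remaining comparison, set against B3LYP-D3(BJ)/def2-SVP, ωB97X-D/def2-TZVP//B3LYP-D3(BJ)/def2-SVP raises the barrier, counted from the separated molecules, by 10.2 kcal/mol, both in electronic energy in the gas phase.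

Where does the step lead? The path closes on a reaction energy of -83.2 kcal/mol in electronic energy between the minima at the two ends of the path at ωB97M-V/def2-TZVP//B3LYP-D3(BJ)/def2-SVP in the gas phase. We note a reaction energy of -68.6 kcal/mol in electronic energy between the minima at the two ends of the path at B3LYP-D3(BJ)/def2-SVP in the gas phase. We also record a reaction energy of -73.0 kcal/mol in electronic energy between the separate, relaxed molecules of the two sides at ωB97M-V/def2-TZVP//B3LYP-D3(BJ)/def2-SVP in the gas phase. On the driving force, the blind forecast of -72.0 kcal/mol for the reaction energy in electronic energy between the separate, relaxed molecules of the two sides at ωB97M-V/def2-TZVP//B3LYP-D3(BJ)/def2-SVP in the gas phase came out 1.0 kcal/mol too high, which counts as a hit.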